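What has to happen to the bonds in `COC(OC)[C@H:4](C(C)C)[C:5](=O)[N:3]=[N+:2]=[N-:8]>>COC(OC)[C@H:4](C(C)C)[N:3]=[C:5]=O.[N:2]#[N:8]`, and how high is the barrier for it?

Start with the bonds that have to be made and broken. C4-N3 forms, C4-C5 breaks and N3-N2 breaks. Two other bonds change order in the same step: C5-N3 rises to a double bond and N2-N8 rises to a triple bond.

Now read the reactant atom by atom. C4 is a stereocentre carrying a hydrogen, an isopropyl group and a dimethoxymethyl group, and its fourth bond goes to the carbonyl carbon C5. C5 holds its oxygen by a double bond and is joined by a single bond to N3. From N3 the azide chain runs on through N2, which bears a formal plus charge, to N8, which bears a formal minus charge.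

Next, count the bonds at each atom. C5 has four bonds in the reactant and four in the product: the bond to C4 is replaced by a second bond to N3. N3 begins with one bond to C5 and two to N2, and it ends with two to C5 and one to C4, which makes three at both ends of the step. N2 and N8 leave as dinitrogen, `N#N`, and with that both formal charges are gone. What remains is the isocyanate `COC(OC)[C@@H:4]([N:3]=[C:5]=O)C(C)C`, in which N3 stands between C4 and C5 and C5 still holds its oxygen. The hydrogen and the two carbon groups stay on C4 throughout, and as drawn C4 keeps its handedness, with N3 standing where C5 stood. The path from the reactant to these two products runs over one saddle point, and its height is the number you asked for.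

No structure was relaxed in a solvent: each number there rests on single points at the gas-phase geometries and is set against the gas phase; energies are electronic, at B3LYP-D3(BJ)/def2-SVP, the barrier counted from the minimum at the reactant end of the path; 0.5 kcal/mol or less counts as about the same. The calculation gives this step a barrier of 33.4 kcal/mol in the gas phase. In acetonitrile the conductor-like model lowers the barrier by 0.9 kcal/mol and SMD lowers it by 0.3 kcal/mol: the second counts as about the same as in the gas phase. In toluene the conductor-like model lowers the barrier by 0.5 kcal/mol and SMD leaves it unchanged to the tenth of a kcal/mol: both count as about the same as in the gas phase. Acetonitrile and toluene leave the barrier about where the other does, 0.4 kcal/mol apart, both in the conductor-like model. The charges are IAO charges. The labelled atoms are C4, the carbon bearing the isopropyl and dimethoxymethyl groups, C5, the carbonyl carbon, and the azide nitrogens N3, N2 and N8; at them C4-N3 forms, C4-C5 and N3-N2 break, C5-N3 rises to a double bond and N2-N8 rises to a triple bond. At the transition state the labelled atoms bear 0.41 e less charge, signs aside, than at the reactant end of the path. Of every 100 steps computed alike whose labelled atoms bear over 0.10 e less charge, signs aside, at the transition state, acetonitrile in the conductor-like model lowers the barrier in 31, leaves it about the same in 35 and raises it in 34: this step is one of the 31 with the lower barrier; in SMD acetonitrile leaves this step's barrier about the same. With the geometries unchanged, a better level, ωB97M-V/def2-TZVP, gives this step a gas-phase barrier of 25.4 kcal/mol.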